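The reactant is an open chain in which a ketone carbonyl carbon carries, on one side, a secondary carbinol carbon with a methyl group and a hydroxyl group and, on the other, a methyl-substituted enol double bond ending in a hydroxyl-bearing carbon. The product is a ketene with two neighbouring carbinol carbons in its chain. The labelled reaction is `C/[C:4]([C:2](=O)[C@H:5](C)O)=[CH:3]/O>>C[C:4](=[C:2]=O)[C@H:3](O)[C@H:5](C)O`. As drawn, C5-C3 forms and C5-C2 breaks, and the reacting atoms make a ring of four atoms.

The Wiberg bond orders (IAO basis, at B3LYP-D3(BJ)/def2-SVP) of the bonds that change, each at the reactant end of the path, at the transition state and at the product end: C5-C3 0.00, 0.30, 0.96; C5-C2 0.94, 0.38, 0.00; C2-C4 1.09, 1.50, 1.71; C4-C3 1.63, 1.10, 0.94. The migrating carbinol carbon is held by C5-C2 in the reactant and by C5-C3 in the product, and at the transition state C5-C2, which breaks, has gone through 60% of its change in bond order, the most among the bonds that form or break, and C5-C3, which forms, through 31%, the least. Over the bonds that form or break (C5-C3 and C5-C2), and not over those that only change their order, the synchronicity at the transition state comes to 0.68; at 1 all of them would have gone through the same share of their change in bond order.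

The IAO charges on the labelled atoms, at B3LYP-D3(BJ)/def2-SVP, in e, again at the reactant end of the path, the transition state and the product end: C5 0.06, -0.07, 0.09; C2 0.31, 0.34, 0.38; C4 -0.15, -0.22, -0.21; C3 0.12, 0.21, 0.10. C5 is the carbinol carbon that bears a methyl group and a hydroxyl group and that passes from the carbonyl carbon to the enol terminus; for this atom the calculation finds that C5 is more negative at the transition state than at either end of the path: by 0.13 e than at the reactant end, by 0.16 e than at the product end. The Wiberg orders of an atom's own changing bonds, summed at the reactant end of the path, then at the transition state, then at the product end: C5 (C5-C3 and C5-C2): 0.94, 0.68, 0.96, with its lowest value at the transition state. Where a labelled atom with two or more changing bonds is more negative at the transition state than at either end of the path, the sum of these bonds' orders is lowest at the transition state, by 0.10 or more against both ends, in 95 of every 100 such atoms in the steps computed for this set as this one was, neither lowest nor highest by that much in 5, and highest in 0; C5 belongs to the 95 with the lowest sum at the transition state. For the passage of the carbinol carbon C5 across the four-atom ring, the computed path has an 88.5 kcal/mol barrier in electronic energy above the minimum at the reactant end of the path at ωB97M-V/def2-TZVP//B3LYP-D3(BJ)/def2-SVP in the gas phase.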